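The two reactants are `C[C:2](C)=[NH:1]` and `N/[CH:6]=[CH:3]\N`. In the first, C2 carries two methyl groups and is joined to N1 by a double bond, and N1 bears one hydrogen. In the second, C3 and C6 are joined by a double bond, and each of them carries one amino group and one hydrogen, the two amino groups lying on the same side of the double bond. The product `C[C:2]1(C)[NH:1][CH:3](N)[CH:6]1N` is a ring of four atoms. To reach it, C2-C6 forms and N1-C3 forms. C3-C6 drops to a single bond, and C2-N1 drops to a single bond. At the saddle point the four reacting atoms make up a ring of four atoms.

From the structures alone, the forecaster reasoned that a synchronous addition of two double bonds is unfavourable, so that the path should be uneven and polar. The forecaster pictured each amino group pushing electron density onto the neighbouring carbon, so that C6 would act as the nucleophilic carbon. The forecaster judged C2 to be the electrophilic end of its double bond, with N1 expected to take up negative charge. It therefore expected C2-C6 to change before N1-C3. Positive charge was expected to build at C3 under the support of its own amino group, and N1 would then attack C3 to close the ring. The forecaster thought that this closure would need no barrier of its own, since the charged centres should stay close to each other. The descent from a single saddle point should thus run in two stages. The forecaster argued that the two methyl groups on C2, the small ring of the product and the unactivated nitrogen would each push the barrier up. The saddle point was expected to be central overall.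

Two conventions come before the numbers: energies are given in electronic energy at B3LYP-D3(BJ)/def2-SVP in the gas phase, unless something else is named, and a barrier is counted from the complex of the two partners. Likewise, the bond orders are of Wiberg's kind, in the IAO basis and the charges are IAO charges.

The place to look near the reactant end is the pair of gaps that the new bonds must close: at 5% of the stretch of the path in which the bonds change the electronic energy at B3LYP-D3(BJ)/def2-SVP in the gas phase is 37.6 kcal/mol above the complex of the two partners, with C2-C6 at 2.27 Å (bond order 0.10), N1-C3 at 2.43 Å (0.02). The next question is where the top of the path lies. As to its position, the blind forecast that the transition state would be central does not hold: judged by how far the bond changes have come, the transition state is early. The top itself stands as a 58.2 kcal/mol barrier in electronic energy above the complex of the two partners at B3LYP-D3(BJ)/def2-SVP in the gas phase. A second level on the same geometry yields a 58.6 kcal/mol barrier in electronic energy above the complex of the two partners at ωB97M-V/def2-TZVP//B3LYP-D3(BJ)/def2-SVP in the gas phase. On the height, the blind forecast of 30.0 kcal/mol for the barrier in electronic energy above the complex of the two partners at B3LYP-D3(BJ)/def2-SVP in the gas phase came out 28.2 kcal/mol too low.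

Beyond the top, the same two contacts are worth reading again toward the product end: at 78% of the stretch of the path in which the bonds change the electronic energy at B3LYP-D3(BJ)/def2-SVP in the gas phase is 24.9 kcal/mol above the complex of the two partners, with C2-C6 at 1.63 Å (bond order 0.93), N1-C3 at 1.91 Å (0.74). Concerning the number of stages, the blind forecast that the path would run in two stages does not hold: along the path the bonds change in one stage. The forecast that C2-C6 would change before N1-C3 along the path has the numbers leaning in its favour: they put C2-C6 ahead, though not by enough on every measure for a firm call.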